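`C[B:9](C)[C@H:2]1[CH:6]=[CH:5][CH:7]=[C:4]1c1ccncc1`

B9-C4 is the bond to be made and B9-C2 the bond to be broken in `C[B:9](C)[C@H:2]1[CH:6]=[CH:5][CH:7]=[C:4]1c1ccncc1>>C[B:9](C)[C@@:4]1(c2ccncc2)[CH:2]=[CH:6][CH:5]=[CH:7]1`. The step drawn here, read from left to right, is a [1,5]-sigmatropic shift of a boryl group around a cyclopentadiene ring.

The reactant is built on a five-membered carbon ring, whose atoms in sequence are C2, C6, C5, C7 and C4. C2 is its one saturated ring atom. Besides its ring neighbours C6 and C4, it bears a hydrogen and the boron atom B9, and B9 carries two methyl groups in addition to C2. The double bonds of the reactant are C5-C6 and C4-C7, and each of C6, C5 and C7 bears one hydrogen. C4, the ring neighbour of C2 on the side away from C6, bears no hydrogen. Its substituent is a pyridine ring, attached through the carbon para to the pyridine nitrogen. The boron atom therefore starts on the ring carbon next to the one that carries the pyridine ring.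

Six bonds change in the drawn step. B9-C4 forms and B9-C2 breaks. C2-C6 rises to a double bond, C7-C5 rises to a double bond, C4-C7 drops to a single bond and C5-C6 drops to a single bond.

In the product, C4 is the saturated ring atom, bearing B9 and the pyridine ring, and C2 is a doubly bonded ring carbon that keeps its hydrogen. The two methyl groups on B9 and the pyridine ring are drawn unchanged, and the carbon ring remains five-membered.

Both barriers are electronic energies in the gas phase, counted from the reactant at its lowest located minimum, on geometries from B3LYP-D3(BJ)/def2-SVP. 9.6 kcal/mol at B3LYP-D3(BJ)/def2-SVP, 7.4 kcal/mol at ωB97M-V/def2-TZVP: this step's barrier moves by -2.2 kcal/mol between the two. In its class, 38 steps computed alike, the same change comes to -1.2 kcal/mol in the median and to between -2.2 kcal/mol and -0.5 kcal/mol in eight of ten: this step lies at the lower edge of that span. Add the class's median to a barrier at B3LYP-D3(BJ)/def2-SVP: in eight of ten or more of these steps the sum lay within 1.0 kcal/mol of the barrier at ωB97M-V/def2-TZVP; on a next step of the class allow for as much. On this step itself 9.6 kcal/mol with the median added gives 8.4 kcal/mol, 1.0 kcal/mol from the 7.4 kcal/mol at ωB97M-V/def2-TZVP: within that allowance; with nothing added the two barriers lie 2.2 kcal/mol apart; this step is itself among the 38 steps counted.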